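`Fc1ccc(/[CH:5]=[S+:3]/[O-:8])cc1.CS[CH:7]=[CH2:4]>>CS[C@@H:7]1[O:8][S:3][C@@H:5](c2ccc(F)cc2)[CH2:4]1`

`Fc1c(F)c(F)c(/[CH:5]=[S+:3]/[O-:8])c(F)c1F.CS[CH:7]=[CH2:4]>>CS[C@H:7]1[O:8][S:3][C@H:5](c2c(F)c(F)c(F)c(F)c2F)[CH2:4]1`

Each of the two reactions drawn here, read from left to right, is a 1,3-dipolar cycloaddition of a sulfine (a thiocarbonyl oxide) to an alkene.

The single change between the two structures is the aryl group on C5: the 4-fluorophenyl member carries a benzene ring with one fluorine, on the ring carbon opposite the point of attachment, and the pentafluorophenyl member carries a benzene ring with fluorine on all five remaining ring carbons. This group stands directly on C5, an atom that takes up a new bond in the reaction, and its fluorines lie further off, on the ring. In each sulfine, C5 bears one hydrogen and a double bond to S3; S3 carries a formal positive charge and is singly bonded to O8, which carries a formal negative charge. Both members share one partner: an alkene whose terminal methylene carbon is C4 and whose other carbon, C7, bears a methylthio group. Two bonds form, C5-C4 and O8-C7. No bond breaks as drawn: C5-S3 drops to a single bond, and C4-C7 drops to a single bond. Each product is a saturated ring of five atoms, which run in the sequence S3, C5, C4, C7, O8 and back to S3. In it, C5 bears the aryl group and one hydrogen, C4 is a methylene carbon, and C7 bears the methylthio group and one hydrogen.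

The two barriers have one kind of zero: the separated molecules; no structure is optimised anew for either level: the geometries are those of B3LYP-D3(BJ)/def2-SVP; the kind of energy and the medium stay the same throughout: electronic energy, in the gas phase; no lower barrier is named where the two lie within 1.0 kcal/mol.

The 4-fluorophenyl member's barrier stands at 11.4 kcal/mol and the pentafluorophenyl member's at 12.5 kcal/mol at M06-2X/def2-TZVP: the 4-fluorophenyl member has the lower one, by 1.1 kcal/mol.

At ωB97M-V/def2-TZVP the barrier is 11.8 kcal/mol for the 4-fluorophenyl member and 12.9 kcal/mol for the pentafluorophenyl member: the two lie 1.1 kcal/mol apart, and the 4-fluorophenyl member has the lower barrier.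

The barriers move by +0.4 kcal/mol for the 4-fluorophenyl member and by +0.4 kcal/mol for the pentafluorophenyl member between M06-2X/def2-TZVP and ωB97M-V/def2-TZVP: taken as the pentafluorophenyl member's barrier less the 4-fluorophenyl member's, the gap is +1.1 kcal/mol before the change and after, no move to the tenth.

Across 481 counted pairs of 378 reactions in this class, a single barrier moves by a median of 0.3 kcal/mol, the gap of a pair by a median of 0.2 kcal/mol, signs left aside; eight of ten gaps keep within 0.4 kcal/mol; counted over the 337 pairs whose gap is called at M06-2X/def2-TZVP: the same order at ωB97M-V/def2-TZVP in 320, the other order in none, too close to call in 17; the count holds this pair too.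

When a further pair of the class is taken up, the gap at ωB97M-V/def2-TZVP is usually found within 0.4 kcal/mol of the gap at M06-2X/def2-TZVP; a barrier by itself moves by 0.3 kcal/mol in the median, more than a gap (0.2 kcal/mol) but less than twice as far; the 0.4 kcal/mol comes from the spread of the gaps' moves and holds nothing of the error of either level.

With 0.0 kcal/mol, the move of this pair's gap lies within the 0.4 kcal/mol that eight of ten keep; the order of the two holds, with the 4-fluorophenyl member the lower at M06-2X/def2-TZVP as at ωB97M-V/def2-TZVP.

How often such an estimate holds was counted on some computed cases of the class; for further cases it may hold less often.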